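`O=[C:9]1[CH2:8][C@:6](c2cccc(F)c2)(C(F)(F)F)[O:3]1`

On the reacting carbon C6 of `O=[C:9]1[CH2:8][C@:6](c2cccc(F)c2)(C(F)(F)F)[O:3]1` sit a meta-fluorophenyl group and a trifluoromethyl group, beside the ring oxygen O3 and the methylene carbon C8; the neighbouring ring carbon C9 carries the carbonyl oxygen. The product side consists of two molecules, `O=[C:9]=[CH2:8]` and `Fc1cccc([C:6](C(F)(F)F)=[O:3])c1`. As drawn, from left to right, this step is a [2+2] cycloreversion of a beta-lactone to a ketene and a carbonyl compound. The reactant is one molecule with a four-membered ring of three carbons and one oxygen, in which C9 is bonded to C8, C8 to C6, C6 to O3, and O3 to C9. C6 bears no hydrogen and is the stereocentre of the reactant. The step opens this ring along two opposite edges: C8-C6 breaks and O3-C9 breaks. The two other ring bonds are the ones that are new in kind on the product side: C8-C9 rises to a double bond, and C6-O3 rises to a double bond. No pair of atoms that is unbonded in the reactant is bonded in the products. One fragment holds C8 and C9: this is the ketene, with C8 as its methylene end and C9 doubly bonded to both C8 and the carbonyl oxygen. The other fragment holds C6 and O3: this is a ketone, whose carbonyl group is C6-O3. In it, C6 has three neighbours in place of four and is no longer a stereocentre, and O3 is bonded to C6 alone. The geometries, the harmonic frequencies and the energies all come from one level, B3LYP-D3(BJ)/def2-SVP in the gas phase; the class is one in which one molecule becomes two; a reaction energy here is the product side's energy less the reactant side's, taken between the separate, relaxed molecules of the two sides. In electronic energy the reaction energy is 31.0 kcal/mol, with zero-point energy 26.3 kcal/mol: this step's correction comes to -4.7 kcal/mol. The correction is a change in zero-point energy, the energy that every vibration keeps even at absolute zero: where one molecule splits, some of its vibrations turn into translation and rotation of the two parts, which takes from the product side's zero-point energy. Over 8,144 computed steps of every class in which one molecule becomes two (up to 24 non-hydrogen atoms), the corrections have their median at -3.8 kcal/mol; -5.0 kcal/mol to -2.4 kcal/mol holds four in five; for a step whose class is not counted, that gives: electronic reaction energy less 3.8 kcal/mol, margin 1.4 kcal/mol. Set apart as this class, 167 counted steps show a median correction of -5.1 kcal/mol, with -5.8 kcal/mol to -4.6 kcal/mol for four in five; this step lies inside that range. The reaction energy with zero-point energy of a further step of this class is estimated by its electronic reaction energy less 5.1 kcal/mol, the margin being 0.7 kcal/mol, that range's farthest reach from its median; what the margin covers is the correction's spread, not the error of a reaction energy. This step by the coarser rule: 27.2 kcal/mol, against 26.3 kcal/mol from the calculation, a gap of 0.9 kcal/mol, inside that rule's margin of 1.4 kcal/mol. By the class's median, 31.0 kcal/mol less 5.1 kcal/mol, the estimate for this step is 25.9 kcal/mol: a gap of 0.4 kcal/mol to the computed 26.3 kcal/mol, inside the class's margin of 0.7 kcal/mol; of the two the class's rule lands nearer.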